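`C[N:3]([C:5](c1ccccc1Cl)=[O:2])[SiH:9](C)C`

On the left of the step, N3 carries three groups: a methyl group, the dimethylsilyl group through Si9, and the acyl carbon C5. C5 holds O2 by a double bond and also bears a benzene ring with a chlorine atom on the ring carbon next to the point of attachment. Si9 carries two methyl groups and one hydrogen, and O2 has no bond to it on this side. Written out with these labels, the step is `C[N:3]([C:5](c1ccccc1Cl)=[O:2])[SiH:9](C)C>>C/[N:3]=[C:5](\c1ccccc1Cl)[O:2][SiH:9](C)C`.

As drawn, from left to right, this step is a 1,3-shift of a silyl group from nitrogen to oxygen.

Reading the two sides against each other, Si9-O2 forms and Si9-N3 breaks. N3-C5 rises to a double bond, and C5-O2 drops to a single bond. The methyl group stays on N3, and the chlorophenyl ring stays on C5.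

The saddle point of this step and the minima on both sides were optimised at B3LYP-D3(BJ)/def2-SVP in the gas phase. Every other level below is a single-point calculation on those same structures. Two questions stand open. How high is the barrier at each level, and what reaction energy comes with it? How far does each barrier lie from the one at the level of the optimisation?

Barriers are counted from the reactant at its lowest located minimum; unless something else is named they are given in electronic energy, in the gas phase, at B3LYP-D3(BJ)/def2-SVP. For the silyl group to pass from N3 to O2, the calculation finds a barrier in electronic energy above the reactant at its lowest located minimum at B3LYP-D3(BJ)/def2-SVP in the gas phase that comes to 16.0 kcal/mol. The step as a whole comes with a 4.0 kcal/mol reaction energy in electronic energy between the separate, relaxed molecules of the two sides at B3LYP-D3(BJ)/def2-SVP in the gas phase.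

What happens when the basis set alone is exchanged? On those geometries the exchange yields a barrier in electronic energy above the reactant at its lowest located minimum at B3LYP-D3(BJ)/6-31G(d)//B3LYP-D3(BJ)/def2-SVP in the gas phase that comes to 14.8 kcal/mol. Across the step lies a 2.6 kcal/mol reaction energy in electronic energy between the separate, relaxed molecules of the two sides at B3LYP-D3(BJ)/6-31G(d)//B3LYP-D3(BJ)/def2-SVP in the gas phase. In electronic energy in the gas phase, the change from B3LYP-D3(BJ)/def2-SVP to B3LYP-D3(BJ)/6-31G(d)//B3LYP-D3(BJ)/def2-SVP lowers the barrier, counted from the reactant at its lowest located minimum, by 1.2 kcal/mol.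

What does that basis set give with the uncorrected functional? Here the saddle point stands at a barrier in electronic energy above the reactant at its lowest located minimum at B3LYP/6-31G(d)//B3LYP-D3(BJ)/def2-SVP in the gas phase that comes to 13.7 kcal/mol. The two sides are linked by a 0.7 kcal/mol reaction energy in electronic energy between the separate, relaxed molecules of the two sides at B3LYP/6-31G(d)//B3LYP-D3(BJ)/def2-SVP in the gas phase. In electronic energy in the gas phase, the change from B3LYP-D3(BJ)/def2-SVP to B3LYP/6-31G(d)//B3LYP-D3(BJ)/def2-SVP lowers the barrier, counted from the reactant at its lowest located minimum, by 2.4 kcal/mol.

Which numbers belong to a different functional on the same basis set? The computed answer for the saddle point is a barrier in electronic energy above the reactant at its lowest located minimum at M06-2X/6-31G(d)//B3LYP-D3(BJ)/def2-SVP in the gas phase that comes to 14.5 kcal/mol. For the step as a whole there is a 1.9 kcal/mol reaction energy in electronic energy between the separate, relaxed molecules of the two sides at M06-2X/6-31G(d)//B3LYP-D3(BJ)/def2-SVP in the gas phase. In electronic energy in the gas phase, the change from B3LYP-D3(BJ)/def2-SVP to M06-2X/6-31G(d)//B3LYP-D3(BJ)/def2-SVP lowers the barrier, counted from the reactant at its lowest located minimum, by 1.5 kcal/mol.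

Now back to the basis set of the optimisation, with another functional on it: what comes out there? On the same geometries there comes out a barrier in electronic energy above the reactant at its lowest located minimum at ωB97X-D/def2-SVP//B3LYP-D3(BJ)/def2-SVP in the gas phase that comes to 16.0 kcal/mol. Its counterpart for the two sides is a 5.1 kcal/mol reaction energy in electronic energy between the separate, relaxed molecules of the two sides at ωB97X-D/def2-SVP//B3LYP-D3(BJ)/def2-SVP in the gas phase. In electronic energy in the gas phase, the change from B3LYP-D3(BJ)/def2-SVP to ωB97X-D/def2-SVP//B3LYP-D3(BJ)/def2-SVP moves the barrier, counted from the reactant at its lowest located minimum, by 0.0 kcal/mol, which counts as about the same.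

One functional and one basis set remain, and they come as a pair. What do they give for this silyl shift? The calculation arrives at a barrier in electronic energy above the reactant at its lowest located minimum at PBE0-D3(BJ)/def2-TZVP//B3LYP-D3(BJ)/def2-SVP in the gas phase that comes to 13.7 kcal/mol. Between the two sides stands a 3.1 kcal/mol reaction energy in electronic energy between the separate, relaxed molecules of the two sides at PBE0-D3(BJ)/def2-TZVP//B3LYP-D3(BJ)/def2-SVP in the gas phase. In electronic energy in the gas phase, the change from B3LYP-D3(BJ)/def2-SVP to PBE0-D3(BJ)/def2-TZVP//B3LYP-D3(BJ)/def2-SVP lowers the barrier, counted from the reactant at its lowest located minimum, by 2.3 kcal/mol.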